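What changes between the two sides of this step, atom by atom, and what do its numbers say for a further step of the same class?

Start with the groups at the reacting atoms. On the left stands `O=[C:1]=[C:6](Cl)Cl`: two chlorine atoms sit on C6, and C6 is doubly bonded to C1, the carbon that also carries the oxygen. Beside it stands `FC(F)(F)[C:9]#[CH:3]`: the trifluoromethyl group sits on C9, one hydrogen sits on C3, and a triple bond joins C9 to C3. On the right stands one molecule, `O=[C:1]1[C:6](Cl)(Cl)[CH:3]=[C:9]1C(F)(F)F`.

The step drawn here, read from left to right, is a [2+2] cycloaddition of a ketene with an alkyne to a cyclobutenone.

Now take the bonds between the labelled atoms. C6-C3 forms, joining the carbon with the two chlorine atoms to the carbon with the hydrogen. C1-C9 forms, joining the carbon with the oxygen to the carbon with the trifluoromethyl group. No bond drawn on the left is gone entirely on the right. C6-C1 drops to a single bond. C9-C3 drops to a double bond. The ring of the product has four members, in the order C1, C6, C3, C9. C6 carries four single bonds, to the two chlorine atoms, to C1 and to C3.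

The comparison is of electronic energies in the gas phase; the two levels differ in how the energy is computed, not in the structures: the geometries are those of B3LYP-D3(BJ)/def2-SVP; each reaction energy is taken between the separate, relaxed molecules of the two sides.

At B3LYP-D3(BJ)/def2-SVP this step's reaction energy is -58.2 kcal/mol; at B3LYP-D3(BJ)/def2-TZVP it is -51.1 kcal/mol; the shift is +7.1 kcal/mol.

Over 76 counted steps of this class, the median shift is +7.1 kcal/mol and eight of ten fall between +5.9 kcal/mol and +8.0 kcal/mol; this step is among those counted and lies inside that span.

On a further step of the class, add 7.1 kcal/mol to its reaction energy at B3LYP-D3(BJ)/def2-SVP to estimate the one at B3LYP-D3(BJ)/def2-TZVP; 1.2 kcal/mol is the margin, as far as that span reaches from the median; the margin is on the shift between the two levels alone, not on how accurate either level is.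

On this step -58.2 kcal/mol plus 7.1 kcal/mol gives -51.1 kcal/mol, which is the value computed at B3LYP-D3(BJ)/def2-TZVP to the tenth.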